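`c12cn[nH]c2ccc(NC[C:4](=[O:3])[NH:1][c:5]2[cH:2]cc(cn2)-c2cnccn2)c1`

Same on both sides of this step: every bond, the pyrazine on the pyridine ring, and the methylene arm that links the carbonyl carbon C4 to an amine nitrogen carrying the indazole. Here is the molecule: `c12cn[nH]c2ccc(NC[C:4](=[O:3])[NH:1][c:5]2[cH:2]cc(cn2)-c2cnccn2)c1`

The moving part is C4-N1. No bond forms or breaks: this is a rotation around the carbon-nitrogen bond of an N-aryl amide. N1 carries H1 and the ring carbon C5, and C5 is bonded to the pyridine nitrogen. A neural network potential named OrbMol v2 gave both energies and geometries. At the start C5 stands on the side of O3, and at the end H1 does.

The forecaster began at the moving bond and read the barrier as the price of losing donation from the N1 lone pair into the carbonyl as C4-N1 twisted. A plain secondary amide in the gas phase set the reference, and the figure was pulled down from there because the electron-poor ring on N1, with C5 beside the pyridine nitrogen and a pyrazine at the far position, looked able to take up the lone pair once the carbonyl had turned away, easing the saddle point. The start was pictured as the usual amide arrangement, almost flat, with a friendly contact between the hydrogen on C2 and O3 and with the N1 hydrogen interacting with the nitrogen of the side arm. The end put the ring beside the methylene group, which brought crowding, forced some ring twist and lost the contact with O3, so it was placed uphill, though the forecaster allowed a partial refund: the side-arm amine hydrogen might reach the pyridine nitrogen, and H1 no longer clashed with anything. At the saddle point the forecaster pictured C4-N1 stretching as its partial double-bond character went, with N1 turning pyramidal.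

Now the calculation. Gas-phase electronic energy is meant, measured from the first minimum, save where noted. This step carries a barrier of 16.5 kcal/mol in electronic energy. The path was followed from a single initial conformer. The guess for the barrier in electronic energy, 15.0 kcal/mol, ended up 1.5 kcal/mol too low. Thermal terms turn that into 15.7 kcal/mol as the free energy of activation at 298 K (Grimme's treatment of low modes). The potential mimics ωB97M-V with def2-TZVPD. The step ends 4.7 kcal/mol above its start in electronic energy, and in free energy at 298 K the end lies at 4.7 kcal/mol against the start. The forecast of 3.0 kcal/mol for the end minus the start in electronic energy ended up 1.7 kcal/mol too low. The end then faces a barrier of 11.8 kcal/mol in electronic energy for the way back.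

Next, the geometry. At the start C4-N1 is 1.37 Å, at the transition state 1.44 Å, at the end 1.38 Å. The guess for the axis at the transition state, 1.43 Å, came out 0.01 Å too short. C4-O3 comes to 1.20 Å in the transition state, against 1.21 Å at the start and 1.21 Å at the end. The torsion O3-C4-N1-H1 goes from about 180° through 65° in the transition state to about 15°. At the transition state the torsion O3-C4-N1-C5 comes to -68°; it is about 0° at the start and about 180° at the end. At the transition state both groups on N1 lean toward O3, one on each face of the carbonyl plane. The total of the bond angles around N1 reads about 345° at the transition state, against 360° at the start and 359° at the end. N1-C5 turns as well on the way. At the start the departure from flat about N1-C5 is about 0°, at the saddle point about 30°, at the end about 35°. Only one of the two ways over the top was computed.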